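`COC(=O)[C:3]1=[C:4](c2cccc(F)c2)[C@H:2]2O[C@@H:9]1[CH:8]=[CH:6]2`

Two bonds have to break, C2-C4 and C9-C3, and we write the whole step on the board: `COC(=O)[C:3]1=[C:4](c2cccc(F)c2)[C@H:2]2O[C@@H:9]1[CH:8]=[CH:6]2>>COC(=O)[C:3]#[C:4]c1cccc(F)c1.o1[cH:2][cH:6][cH:8][cH:9]1`. The list of new connections is empty; the rest is a reshuffling of bond orders among atoms that stay joined. In the reactant the oxygen bridges C2 and C9, C3 carries the ester group, C4 carries the fluorophenyl ring, and C6 and C8 share a double bond. Take C2-C4 and C9-C3 away and the oxygen, C2, C6, C8 and C9 remain as the furan ring. In that ring C2-C6 rises to a double bond, C8-C9 rises to a double bond, and C6-C8 drops to a single bond. C3-C4, drawn double on the left, is the triple bond of the alkyne on the right.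

The step drawn here, read from left to right, is a retro-Diels-Alder loss of an alkyne from a 7-oxanorbornadiene to a furan.

So how high is the saddle point? From which point on the reactant side do we count it? And how much does the number depend on the method we ask?

We agree on one convention: the level is ωB97M-V/def2-TZVP//B3LYP-D3(BJ)/def2-SVP in the gas phase and the energies are given in electronic energy, unless something else is named; a barrier is counted from the reactant at its lowest located minimum. With that agreed, the calculation arrives at a barrier of 41.5 kcal/mol in electronic energy above the reactant at its lowest located minimum at ωB97M-V/def2-TZVP//B3LYP-D3(BJ)/def2-SVP in the gas phase.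

We have one molecule on the left, with no partner to separate from. The path down from the saddle point ends in a minimum on the reactant side, and that minimum is a starting point of its own. Counted from it, the step has a barrier of 41.6 kcal/mol in electronic energy above the minimum at the reactant end of the path at ωB97M-V/def2-TZVP//B3LYP-D3(BJ)/def2-SVP in the gas phase.

Now we hold the geometries still and change only the method behind the energy. Keeping the structures of the saddle point and of the minima on both sides as B3LYP-D3(BJ)/def2-SVP gave them, the barrier in electronic energy above the reactant at its lowest located minimum in the gas phase is 35.7 kcal/mol at B3LYP-D3(BJ)/def2-SVP, 35.8 kcal/mol at B3LYP/6-31G(d), 39.6 kcal/mol at M06-2X/6-31G(d), 43.0 kcal/mol at ωB97X-D/def2-SVP and 41.5 kcal/mol at ωB97M-V/def2-TZVP. Each method can also be set against the one that made the geometries. For the first comparison, going from B3LYP-D3(BJ)/def2-SVP to B3LYP/6-31G(d)//B3LYP-D3(BJ)/def2-SVP, in electronic energy in the gas phase, moves the barrier, counted from the reactant at its lowest located minimum, by 0.1 kcal/mol, which counts as about the same. Next on the board, going from B3LYP-D3(BJ)/def2-SVP to M06-2X/6-31G(d)//B3LYP-D3(BJ)/def2-SVP, in electronic energy in the gas phase, raises the barrier, counted from the reactant at its lowest located minimum, by 3.9 kcal/mol. In the third comparison, going from B3LYP-D3(BJ)/def2-SVP to ωB97X-D/def2-SVP//B3LYP-D3(BJ)/def2-SVP, in electronic energy in the gas phase, raises the barrier, counted from the reactant at its lowest located minimum, by 7.3 kcal/mol.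

Last, we keep the method and surround the molecule with a continuum, in four variants. For the first two, going from the gas phase to a conductor-like polarizable continuum model of acetonitrile at B3LYP-D3(BJ)/def2-SVP, in electronic energy, moves the barrier, counted from the reactant at its lowest located minimum, by 0.2 kcal/mol, which counts as about the same, and going from the gas phase to the SMD (solvation model based on density) continuum model of acetonitrile at B3LYP-D3(BJ)/def2-SVP, in electronic energy, moves the barrier, counted from the reactant at its lowest located minimum, by 0.7 kcal/mol, which counts as about the same. For the remaining two, going from the gas phase to a conductor-like polarizable continuum model of toluene at B3LYP-D3(BJ)/def2-SVP, in electronic energy, moves the barrier, counted from the reactant at its lowest located minimum, by 0.1 kcal/mol, which counts as about the same, and going from the gas phase to the SMD (solvation model based on density) continuum model of toluene at B3LYP-D3(BJ)/def2-SVP, in electronic energy, moves the barrier, counted from the reactant at its lowest located minimum, by 0.6 kcal/mol, which counts as about the same.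

Where does the step lead? The reaction has a 12.0 kcal/mol reaction energy in electronic energy between the minima at the two ends of the path at B3LYP-D3(BJ)/def2-SVP in the gas phase. The same reaction has a 14.8 kcal/mol reaction energy in electronic energy between the minima at the two ends of the path at ωB97M-V/def2-TZVP//B3LYP-D3(BJ)/def2-SVP in the gas phase.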